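The starting molecule is drawn as a carbanion carbon that carries three things: a methyl group, a protonated imine nitrogen with a terminal methylene, and a nitrilium-type nitrogen whose triply bonded carbon bears an oxide oxygen. The whole step reads `C[C-:4]([N+:7]#[C:3][O-])[NH+:9]=[CH2:1]>>C/[C:4](=[N:7]/[CH:3]=O)[N:9]=[CH2:1]`. One hydrogen changes place: N9-H9 breaks and C3-H9 forms, which leaves a formyl group on an imine nitrogen.

In the order reactant end of the path, transition state, product end, the bonds that change have these Wiberg orders (IAO basis, at B3LYP-D3(BJ)/def2-SVP): C3-H9 0.00, 0.29, 0.89; N9-H9 0.87, 0.54, 0.00; C4-N7 1.09, 1.38, 1.72; C3-N7 1.92, 1.39, 1.15; C1-N9 1.36, 1.49, 1.94. The bond from C3 to the oxygen also changes, from single to double in the drawing.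

C3-H9 makes up 59% of the stretching of the two forming and breaking bonds in the transition state's imaginary mode (1259i cm-1): the largest share.

Atom by atom, the IAO charge, at B3LYP-D3(BJ)/def2-SVP, in e at the reactant end of the path, the transition state, the product end: C4 0.08, 0.26, 0.30; N7 -0.29, -0.34, -0.33; C3 0.47, 0.34, 0.32; H9 0.29, 0.13, 0.10; N9 -0.10, -0.14, -0.25; C1 -0.39, -0.27, -0.06.

H9 is the hydrogen drawn on the iminium nitrogen at the start and on the formyl carbon at the finish, and the largest shift toward negative charge among the named atoms on the way to the transition state is H9's: 0.16 e. C4 is the central carbon, drawn with a formal negative charge in the starting structure and as an uncharged imine carbon in the product; it holds the methyl group and sits between the two nitrogens N7 and N9. In the calculation, on the way to the transition state C4 has become more positive by 0.18 e: the largest such shift among the named atoms. C4 is no end of C3-H9; by the drawing it lies one atom away from C3, with N7 between them, and it is directly bonded to N9, the nitrogen that H9 leaves.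

Of the whole shift in charge on the named atoms the larger part lies before the transition state.

For the transfer of H9 from N9 to C3 the calculation gives a 31.4 kcal/mol barrier in electronic energy above the minimum at the reactant end of the path at ωB97M-V/def2-TZVP//B3LYP-D3(BJ)/def2-SVP in the gas phase.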